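`COC(=O)[N-:4]/[N+:3](C)=[N:5]/C.c1coc([C:2]#[CH:7])n1>>COC(=O)[N:4]1[N:3](C)[N:5](C)[CH:7]=[C:2]1c1ncco1`

`COC(=O)[N-:4]/[N+:3](C)=[N:5]/C.COC[C:2]#[CH:7]>>COC[C:2]1=[CH:7][N:5](C)[N:3](C)[N:4]1C(=O)OC`

Each of the two reactions drawn here, read from left to right, is a 1,3-dipolar cycloaddition of an azimine to an alkyne.

The azimine partner is the same in the oxazol-2-yl member and the methoxymethyl member: a chain of three nitrogens, N4, N3 and N5. N4 carries a methoxycarbonyl group and a formal negative charge. N3 carries a methyl group and a formal positive charge. N5 carries a methyl group and is double-bonded to N3. The other partner in each member is a terminal alkyne: C7 carries the hydrogen, C2 carries the substituent, and a triple bond joins the two.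

The bond changes are the same too. The end nitrogen N5 bonds to C7 and the end nitrogen N4 bonds to C2, so two bonds form and a ring closes. No bond breaks. N5-N3 drops to a single bond, and C7-C2, drawn triple in the alkyne, is drawn double in the product.

The one thing changed is the group on C2. In the oxazol-2-yl member it is an oxazole ring of five atoms, with one oxygen and one nitrogen, joined through the carbon between those two. In the methoxymethyl member it is a methylene carbon carrying a methoxy group. In each member the group stands directly on C2, an atom of the new N4-C2 bond.

Each product is a five-membered ring of N4, N3, N5, C7 and C2, with a double bond between C7 and C2, methyl groups on N3 and N5, the methoxycarbonyl group on N4 and the varied group on C2.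

Each structure is the one optimised at B3LYP-D3(BJ)/def2-SVP, whatever the level of its energy; the barriers are told in electronic energy, in the gas phase; a barrier means, for both members, the height above the separated molecules; a gap is called only where it is larger than 1.0 kcal/mol.

The barriers at M06-2X/def2-TZVP are 11.0 kcal/mol for the oxazol-2-yl member and 9.7 kcal/mol for the methoxymethyl member; between the two lies a gap of 1.3 kcal/mol, the methoxymethyl member being the lower.

At ωB97M-V/def2-TZVP the barrier is 10.0 kcal/mol for the oxazol-2-yl member and 9.3 kcal/mol for the methoxymethyl member; the gap, 0.7 kcal/mol, is too close to call.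

With the change of level the oxazol-2-yl member's barrier moves by -1.0 kcal/mol and the methoxymethyl member's by -0.4 kcal/mol; the gap, the methoxymethyl member's barrier less the oxazol-2-yl member's, goes from -1.3 kcal/mol to -0.7 kcal/mol: a move of 0.6 kcal/mol.

For the 570 pairs counted in this class, which 377 reactions make up, 1.0 kcal/mol is the median size of a barrier's move and 0.4 kcal/mol that of a gap's; eight of ten gaps move by 0.8 kcal/mol or less; 402 of the pairs have a gap that is called at M06-2X/def2-TZVP: at ωB97M-V/def2-TZVP the order is kept in 358 of these, turned round in none and too close to call in 44; this pair is one of those counted.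

When a further pair of the class is taken up, the gap at M06-2X/def2-TZVP carries over to ωB97M-V/def2-TZVP as it is, within 0.8 kcal/mol in eight cases of ten; a single barrier is another matter: its median move, 1.0 kcal/mol, is at least twice the gap's, 0.4 kcal/mol; how true either level is lies outside these numbers.

Worked on this pair: a move of 0.6 kcal/mol, within the 0.8 kcal/mol that eight of ten keep; the pair's order, called at M06-2X/def2-TZVP, comes too close to call at ωB97M-V/def2-TZVP.

How often such an estimate holds was counted on some computed cases of the class; for further cases it may hold less often.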